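In `O=C(c1cccc([C:3]#[N+:5][S-:8])c1)C(F)(F)F.CO[CH:6]=[CH2:2]>>CO[C@H:6]1[C:3](c2cccc(C(=O)C(F)(F)F)c2)=[N:5][S:8][CH2:2]1`, the bonds to be made are C3-C6 and S8-C2, while C3-N5 and C6-C2 are the two multiple bonds that give up order. The step drawn here, read from left to right, is a 1,3-dipolar cycloaddition of a nitrile sulfide to an alkene. One molecule is a benzene ring with two substituents in a meta relationship. One substituent is the trifluoroacetyl group, a ketone carbonyl carrying three fluorines on its neighbouring carbon; it stands apart from the reacting atoms, and nothing in it changes between the two sides of the arrow. The other substituent is the chain of C3, N5 and S8, attached to the benzene ring through C3. C3 is triply bonded to N5, N5 carries the formal positive charge, and S8, bonded only to N5, carries the formal negative charge. The second molecule is methyl vinyl ether. Its double bond runs between C6 and C2: C6 carries the methoxy group and one hydrogen, and C2 is a methylene end with two hydrogens. As drawn, C3 pairs with the methoxy-bearing C6, and S8 pairs with the methylene C2. C3-N5 drops to a double bond, and C6-C2 drops to a single bond. New in the product is a five-membered ring of C3, N5, S8, C2 and C6, holding one carbon-nitrogen double bond and a nitrogen-sulfur single bond, with both formal charges gone. C6 is now a stereocentre, drawn with one configuration and bearing the methoxy group, and C3 bears the benzene ring. Electronic energies in the gas phase, barriers from the separated molecules; both levels on geometries from B3LYP-D3(BJ)/def2-SVP. This step's barrier is 6.3 kcal/mol at B3LYP-D3(BJ)/def2-SVP and 9.8 kcal/mol at B3LYP-D3(BJ)/def2-TZVP: it moves by +3.5 kcal/mol. That move has a median of +3.0 kcal/mol in its class (453 steps computed alike) and runs from +2.2 kcal/mol to +4.1 kcal/mol in eight of ten: this step lies inside that span. A next step of this class computed alike: its barrier at B3LYP-D3(BJ)/def2-SVP plus the class's median, give or take 1.1 kcal/mol, is what to expect at B3LYP-D3(BJ)/def2-TZVP: it held in eight of ten or more of these steps. On this step itself 6.3 kcal/mol with the median added gives 9.3 kcal/mol, 0.5 kcal/mol from the 9.8 kcal/mol at B3LYP-D3(BJ)/def2-TZVP: within that allowance.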